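`FC(F)(F)c1ccc([C@@H:1]2[CH:8]=[CH:6][S:7]2)cc1`

Bonds to make and break: S7-C1 and the three others of the ring, as drawn in `FC(F)(F)c1ccc([C@@H:1]2[CH:8]=[CH:6][S:7]2)cc1>>FC(F)(F)c1ccc(/[CH:1]=[CH:8]/[CH:6]=[S:7])cc1`. As drawn, from left to right, this step is a four-electron ring opening of a 2H-thiete. The reactant is a four-membered ring of three carbons and one sulfur, with one double bond in the ring. S7-C1 breaks, and it is the one bond that breaks; no pair of atoms that is unbonded on the left ends up bonded on the right. C8-C1 rises to a double bond. S7-C6 rises to a double bond. C6-C8, the double bond of the ring, drops to a single bond. The product is an open chain with the phenyl ring at one end and S7 at the other, one molecule on each side, isomers of each other. S7 has two carbon partners on the left and one on the right. C1 is the one saturated ring carbon, and it carries a hydrogen and a phenyl ring with a trifluoromethyl group para to the point of attachment. That carbon is a stereocentre as drawn; on the product side it is an alkene carbon and the stereocentre is gone. The C8-C1 double bond is drawn trans, with the phenyl ring on C1 and C6 on C8 on opposite sides. The level is B3LYP-D3(BJ)/def2-SVP in the gas phase, for geometries and harmonic frequencies too; each reaction energy is the difference between the reactant and the product, each at its lowest located minimum: what the product side has, less what the reactant side has; the class is one in which one molecule becomes another; 298.15 K, every species an ideal gas at 1 atm; the entropy term means minus the temperature times the entropy of the product side less that of the reactant side, so lost entropy shows as a plus. This step has an electronic reaction energy of -13.8 kcal/mol; in free energy it stands at -14.4 kcal/mol: a correction of -0.6 kcal/mol. The entropy term alone comes to -1.0 kcal/mol: as many molecules leave as entered, and what changes is mostly vibration; the rest of the correction, +0.4 kcal/mol, is zero-point energy and thermal enthalpy. Class aside, over 17,607 computed steps in which one molecule becomes another, none larger than 26 non-hydrogen atoms, the middle one of the corrections is +0.1 kcal/mol; four in five stay between -1.6 kcal/mol and +3.1 kcal/mol; so the rule by the count of molecules reads, for a step of no known class: its electronic reaction energy unchanged, with 3.0 kcal/mol as the margin. For the 106 steps counted in this class alone the correction has a median of -1.0 kcal/mol and spans -1.6 kcal/mol to -0.2 kcal/mol in four cases of five; this step's own correction lies inside that range. To estimate the reaction energy in free energy of a further step of this class, take 1.0 kcal/mol off its electronic reaction energy and allow a margin of 0.8 kcal/mol (how far that range reaches from its median: at least four in five of the counted steps stay within that margin); it is the correction's spread that the margin measures: how accurate the reaction energy is at this level is another matter; the class's margin, 0.8 kcal/mol, is more than half of its median correction's 1.0 kcal/mol: the class's rule tells the sign of the correction rather than its size. This step by the count of molecules: -13.8 kcal/mol unchanged, against -14.4 kcal/mol from the calculation, a gap of 0.6 kcal/mol, inside the count's margin of 3.0 kcal/mol. The class's rule on this step: -13.8 kcal/mol less 1.0 kcal/mol gives -14.8 kcal/mol, which lies 0.4 kcal/mol from the computed -14.4 kcal/mol, inside the class's margin of 0.8 kcal/mol; on this step the class's rule is the closer of the two. With the geometries unchanged, a better level, ωB97M-V/def2-TZVP, gives this step an electronic reaction energy of -6.2 kcal/mol.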